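`c1(c[c:2]([c:3]([cH:8]c1)-[c:5]1[c:1]([nH]c2[c:6]1nc(cc2)C#N)-[c:4]1ccncc1)F)F`
`[F:19][c:15]1[c:10](-[c:16]2[c:14]([c:9]3nn(CC)c(=O)n3n([c:11]2=[O:13])Cc2ccc(nc2C)C(F)(F)F)-[c:20]2ccc(Cl)c[cH:17]2)[cH:18]cnc1`

I start at one bond: C5-C3 in `c1(c[c:2]([c:3]([cH:8]c1)-[c:5]1[c:1]([nH]c2[c:6]1nc(cc2)C#N)-[c:4]1ccncc1)F)F`, which I name case A. Its partner is C16-C10 in `[F:19][c:15]1[c:10](-[c:16]2[c:14]([c:9]3nn(CC)c(=O)n3n([c:11]2=[O:13])Cc2ccc(nc2C)C(F)(F)F)-[c:20]2ccc(Cl)c[cH:17]2)[cH:18]cnc1`, case B. The step, each time, is a rotation about the bond linking two aromatic rings, through the flat form. I see what is alike at once: each bond joins a carbon of a fused ring system to a six-membered aromatic ring carrying fluorine. OrbMol v2 (a neural network potential) gave both energies and geometries. Now I look for what differs at the bond. In case A it starts on a five-membered ring and ends on a benzene ring with two fluorines. In case B it starts on a six-membered ring and ends on a pyridine ring with one fluorine.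

I take case A first. Of the four atoms beside the axis of case A, C6 belongs to a fused ring, C1 bears an aryl ring, C8 bears a hydrogen and C2 bears a fluorine. I read the aryl ring on C1 as a pyridine ring, and I see that C6 also bonds to a pyridine nitrogen. Then I follow the benzene ring as it swings through. At the transition state C1 of case A faces C8 and C6 faces C2. The twist about C5-C3 of case A is about 55° in the form it leaves, 0° at the saddle point and about 60° in the form it reaches. At the saddle point, where C1 of case A meets C8, C4···H8 is down to 2.22 Å. A turn about C1-C4 of case A comes with the motion. Now I turn to the energy. Numbers mean gas-phase electronic energy, counted from the starting minimum. I read a barrier of 12.0 kcal/mol for case A. A single starting conformer stands behind each barrier. The end of case A lies at 0.0 kcal/mol against the start, which counts as level.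

Case B comes next. Of the four atoms beside the axis of case B, C11 bears a carbonyl oxygen, C14 bears an aryl ring, C18 bears a hydrogen and C15 bears a fluorine. I read the aryl ring on C14 as a chlorophenyl ring. Again I follow the moving ring. At the transition state C14 of case B faces C18 and C11 faces C15. The angle between the two ring planes of case B is about 65° in the form it leaves, 11° at the transition state and about 60° in the form it reaches. The torsion angle C14-C16-C10-C15 of case B is -170° in the transition state. On the edge where C14 of case B faces C18, the closest contact at the saddle point is C20···H18 at 2.29 Å. At the saddle point, where C11 of case B meets C15, O13···F19 is down to 2.46 Å. At the transition state C16-C10 of case B comes to 1.49 Å; it is 1.48 Å in the form it leaves and 1.48 Å in the form it reaches. C14-C20 of case B turns as well on the way. Here I find an 18.6 kcal/mol barrier for case B. The end of case B lies at 0.0 kcal/mol against the start, which counts as level.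

I set the two cases side by side. From case A to case B the barrier goes up by 6.6 kcal/mol. Then I look away from the bond. Case A has a nitrile on its pyridine ring. Case B has a fused five-membered ring with a carbonyl and an ethyl group, and a methylene links a ring nitrogen to a pyridine ring with trifluoromethyl and methyl groups. These molecules differ in more than the groups next to the axis. I keep the limits of the search in view. Each molecule has one computed transition state here, and more may exist. Last, I note where the energies come from. The potential was built to copy ωB97M-V/def2-TZVPD.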